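The reactant `C1CC([C:3]2(C3CCC3)[N:6]=[N:7][CH2:4][S:2]2)C1` holds a five-membered ring with one sulfur and two nitrogen atoms. C3 carries two cyclobutyl groups and is bonded to S2 and N6. C4 is a methylene group between S2 and N7, and N6 and N7 are joined by a double bond. With the atoms labelled, the reaction as drawn is `C1CC([C:3]2(C3CCC3)[N:6]=[N:7][CH2:4][S:2]2)C1>>C1CC([C-:3](C2CCC2)[S+:2]=[CH2:4])C1.[N:6]#[N:7]`. As drawn, from left to right, this step is a loss of dinitrogen from a 2,5-dihydro-1,3,4-thiadiazole to a reactive thiocarbonyl ylide, which goes on to a thiirane in the Barton-Kellogg olefination.

Two bonds break as drawn, C4-N7 and N6-C3. The two nitrogen atoms leave as `[N:6]#[N:7]`, with N7-N6 drawn as a triple bond on the right side. C4-S2 rises to a double bond, and the remaining fragment carries a formal positive charge on S2 and a formal negative charge on C3. S2 stays bonded to both carbon atoms, and neither carbon keeps a bond to nitrogen.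

How high is the saddle point between these two ends? From which point is that height counted, and how far does the number move when the geometries stay fixed and the energy method changes? Where does the step end?

Unless something else is named, an energy here is an electronic energy at ωB97M-V/def2-TZVP on geometries from B3LYP-D3(BJ)/def2-SVP in the gas phase, and a barrier is counted from the reactant at its lowest located minimum. For the loss of dinitrogen, the calculation arrives at a 34.4 kcal/mol barrier at ωB97M-V/def2-TZVP//B3LYP-D3(BJ)/def2-SVP in the gas phase, in electronic energy, above the reactant at its lowest located minimum.

Only one molecule stands on the left side of the arrow, so no complex of two partners enters the count. The count can also start elsewhere on the reactant side. The same saddle point then shows a 32.2 kcal/mol barrier at ωB97M-V/def2-TZVP//B3LYP-D3(BJ)/def2-SVP in the gas phase, in electronic energy, above the minimum at the reactant end of the path.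

The next variable is the energy method. On the geometries optimised at B3LYP-D3(BJ)/def2-SVP, the saddle point's and those of the minima on both sides, the barrier in electronic energy above the reactant at its lowest located minimum in the gas phase comes to 31.3 kcal/mol at B3LYP-D3(BJ)/def2-SVP, 31.0 kcal/mol at B3LYP/6-31G(d), 35.0 kcal/mol at M06-2X/6-311+G(d,p), 40.0 kcal/mol at ωB97X-D/def2-SVP and 34.4 kcal/mol at ωB97M-V/def2-TZVP. Each alternative can now be read against the method that produced the geometries. In the first comparison, set against B3LYP-D3(BJ)/def2-SVP, B3LYP/6-31G(d)//B3LYP-D3(BJ)/def2-SVP moves the barrier, counted from the reactant at its lowest located minimum, by 0.3 kcal/mol, which counts as about the same, both in electronic energy in the gas phase. In the second, set against B3LYP-D3(BJ)/def2-SVP, M06-2X/6-311+G(d,p)//B3LYP-D3(BJ)/def2-SVP raises the barrier, counted from the reactant at its lowest located minimum, by 3.7 kcal/mol, both in electronic energy in the gas phase. In the third, set against B3LYP-D3(BJ)/def2-SVP, ωB97X-D/def2-SVP//B3LYP-D3(BJ)/def2-SVP raises the barrier, counted from the reactant at its lowest located minimum, by 8.7 kcal/mol, both in electronic energy in the gas phase.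

What remains is where the step leads: the ylide `C=[S+][C-](C1CCC1)C1CCC1` beside `N#N`. The step shows a reaction energy of 9.9 kcal/mol at B3LYP-D3(BJ)/def2-SVP in the gas phase, in electronic energy, between the minima at the two ends of the path. The same step carries a reaction energy of 5.4 kcal/mol at ωB97M-V/def2-TZVP//B3LYP-D3(BJ)/def2-SVP in the gas phase, in electronic energy, between the minima at the two ends of the path.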